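Let us put the acid on the board: `C#[C:1][CH2:9][C:8](=O)[OH:4]`. C9 is a methylene carbon, and it sits between two groups. On one side is C1, the inner carbon of a terminal alkyne. On the other side is C8, the carboxyl carbon, which carries a doubly bonded oxygen and the hydroxyl oxygen O4. The products we want to reach are `O=[C:8]=[CH2:9]` and `C#[C:1][OH:4]`. So the hydroxyl group has to leave C8 and end up on C1, and the methylene has to let go of the alkyne. In bonds: O4-C1 forms, C9-C1 breaks, C8-O4 breaks. As drawn, C9-C8 rises to a double bond. The atoms C1, C9, C8 and O4 close a ring of four at the transition state.

What would one say from the drawing alone? The forecaster reasoned that a four-centre fragmentation of this kind should cost a great deal of energy. It argued that the oxygen would have to be bonded to two carbons at once, and that the alkyne carbon would have to leave linearity. The forecaster judged the two products to be poor in energy, and it expected the transition state to be late for that reason. On timing, the forecaster thought that the lone pairs on O4 could engage the alkyne while the carboxyl carbon-oxygen bond stretches. The carbon-carbon bond was expected to give way only once the oxygen has its new partner. The forecaster pictured no resting point in a four-centre geometry, so it expected a single stage through one transition state.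

Now we walk the path, and we need our conventions. For the energies, the level is B3LYP-D3(BJ)/def2-SVP in the gas phase and the energies are given in electronic energy, unless something else is named; a barrier is counted from the minimum at the reactant end of the path. For the bonding, by bond order is meant the Wiberg bond order in the IAO basis, by charge the IAO charge.

We start at the reactant end of the stretch and look at where O4 stands relative to its two carbons. In the calculation, 2% into the stretch of the path in which the bonds change, the electronic energy at B3LYP-D3(BJ)/def2-SVP in the gas phase stands at 38.5 kcal/mol above the minimum at the reactant end of the path; O4-C1 is 2.01 Å long (bond order 0.09), C9-C1 is 1.48 Å long (1.04), C8-O4 is 1.38 Å long (1.02).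

Where is the top? The transition state lies at 40% of the stretch of the path in which the bonds change. At that height the calculation finds an 89.9 kcal/mol barrier in electronic energy above the minimum at the reactant end of the path at B3LYP-D3(BJ)/def2-SVP in the gas phase. A single point on the same geometry returns a 91.0 kcal/mol barrier in electronic energy above the minimum at the reactant end of the path at ωB97M-V/def2-TZVP//B3LYP-D3(BJ)/def2-SVP in the gas phase. On the height, then, the blind forecast of 70.0 kcal/mol for the barrier in electronic energy above the minimum at the reactant end of the path at B3LYP-D3(BJ)/def2-SVP in the gas phase lies 19.9 kcal/mol under the calculated value.

Which of the bonds have moved at the top? We ask about the carbon-carbon bond against each of the two oxygen bonds. O4-C1 is further along than C9-C1 at the transition state, and at the transition state, C9-C1 is less advanced than C8-O4. Regarding the position of the saddle point itself: the blind forecast that the transition state would be late does not hold: judged by how far the bond changes have come, the transition state is central.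

The same question can be put along the whole stretch, bond by bond. O4-C1 reaches half of its change at 29% of the stretch of the path in which the bonds change, and C8-O4 reaches half of its change at 32% of that stretch. For the methylene-alkyne link, C9-C1 reaches half of its change at 79% of that stretch. The blind forecast that O4-C1 would change before C9-C1 along the path holds: along the path O4-C1 changes before C9-C1.

Does that spread leave a mark on the form of the path? The forecast that the path would run in one stage does not hold: the path runs in two stages through a single transition state, with no minimum between them.

Finally we go to the product end and look at the three distances once more, with ketene and the ynol as the fragments to recognise. There, 99% into the stretch of the path in which the bonds change, the electronic energy at B3LYP-D3(BJ)/def2-SVP in the gas phase stands at 67.0 kcal/mol above the minimum at the reactant end of the path; O4-C1 is 1.32 Å long (bond order 1.12), C9-C1 is 2.27 Å long (0.12), C8-O4 is 2.65 Å long (0.01).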